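At the saddle point of this ring closure, which of the two new bonds has come further? The step as drawn: `C[N-:6][N+:9]#[C:4]C(F)(F)F.C[C:2](C)=[CH:8]C(=O)C(F)(F)F>>C[N:6]1[N:9]=[C:4](C(F)(F)F)[C@H:8](C(=O)C(F)(F)F)[C:2]1(C)C`. As drawn, from left to right, this step is a 1,3-dipolar cycloaddition of a nitrile imine to an alkene. Partner A is `C[N-:6][N+:9]#[C:4]C(F)(F)F`, which bears C4, N6 and N9, and partner B is `C[C:2](C)=[CH:8]C(=O)C(F)(F)F`, which bears C2 and C8.

Reading partner A from the left: N6 carries a methyl group and the formal negative charge, N9 carries the formal positive charge, and C4 is triple-bonded to N9 and bears a trifluoromethyl group. In partner B, C2 carries two methyl groups and is double-bonded to C8, and C8 holds one hydrogen and a carbonyl group that ends in a second trifluoromethyl group. Two bonds form, C4-C8 and N6-C2, and these close a five-membered ring of C4, C8, C2, N6 and N9. C8-C2 drops to a single bond. C4-N9 is drawn triple on the left and double on the right. The two methyl groups end up on the ring carbon next to N6, the carbonyl group on the ring carbon next to C4. Note to self, the open questions: how long are the new bonds at the saddle point, how far has each come, and does the path pause anywhere? Which way do electrons pass between the partners? What does bending each partner cost?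

The optimised transition state is s-cis: the oxygen of the carbonyl group on C8 stands on the same side of its bond to C8 as the double bond C8-C2. Its two forming bonds come out at 2.38 Å for C4-C8 and 2.27 Å for N6-C2 at the transition state. The product has C4-C8 at 1.51 Å at the product end of the path and N6-C2 at 1.49 Å. Charges are IAO charges and bond orders are Wiberg bond orders in the IAO basis. Back at the saddle point, the new bonds stand at a C4-C8 bond order of 0.21 at the transition state and an N6-C2 bond order of 0.25. Around the ring, the same structure has a C4-N9 bond order of 2.01, a C8-C2 bond order of 1.48 and an N6-N9 bond order of 1.51. How far along does that put the new bonds? C4-C8 has covered 22% of the way to its product bond order, and N6-C2 has covered 27% of the way to its product bond order. N6-C2 and C4-C8 are about equally far along at the transition state, with a synchronicity of 0.90 at the transition state. This is an early transition state, and the path has a single stage.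

Now the orbitals and energies. The level is B3LYP-D3(BJ)/def2-SVP in the gas phase, the energies are given in electronic energy and a barrier is counted from the separated molecules, unless something else is named. For the passage of electrons between the partners, the gap from the HOMO of partner A to the LUMO of partner B, 4.8 eV, is smaller than the gap from the HOMO of partner B to the LUMO of partner A, 6.0 eV. What does it cost to bend each partner into shape, and how high does the barrier come out? The 11.8 kcal/mol of electronic energy to distort partner A, the 6.0 kcal/mol of electronic energy to distort partner B and the electronic interaction energy of -18.3 kcal/mol between them add up to the barrier of -0.5 kcal/mol in electronic energy above the separated molecules at B3LYP-D3(BJ)/def2-SVP in the gas phase. The calculation also gives a 9.1 kcal/mol barrier in electronic energy above the complex of the two partners at B3LYP-D3(BJ)/def2-SVP in the gas phase. Counted from the complex of the two partners the barrier in electronic energy at B3LYP-D3(BJ)/def2-SVP in the gas phase is 9.6 kcal/mol higher than counted from the separated molecules. Keep basis-set superposition in mind: with a double-zeta basis, partners that sit close use each other's basis functions, so the complex and the saddle point both come out a few kcal/mol too low relative to the separated molecules. The separated molecules first bind to the complex; the saddle point lies above that complex and below the separated molecules: hence the minus sign. Where does the step end? It closes with a -63.0 kcal/mol reaction energy in electronic energy between the separate, relaxed molecules of the two sides at B3LYP-D3(BJ)/def2-SVP in the gas phase.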